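I begin with what the forecaster had. It saw the structures and the bonds that change. It saw the level and the medium too. It saw no number of the calculation. Here is the step as it saw it: `CC(C)N[C@H](N)c1ccc(-c2ccc(-c3ccc([C@H](N)[N@@H+:10](C(C)C)[C@@:2](Oc4ccccc4)(OC(C)(C)C)[O-:4])cc3)o2)cc1.c1ccc[c:6]([nH:3]1)=[O:5]>>c1cc(ccc1-c1ccc(-c2ccc([C@@H]([N:10]([C@@:2]([OH:4])(Oc3ccccc3)OC(C)(C)C)C(C)C)N)cc2)o1)[C@H](NC(C)C)N.c1ccc[c:6]([n:3]1)[OH:5]`.

The step is a proton relay via 2-pyridone that turns a zwitterionic tetrahedral adduct into the neutral one.

I read the drawing before anything else. In the substrate, N10 carries H10 and a formal positive charge. O4 carries a formal negative charge. Both are bonded to C2, and C2 also bears a phenoxy group and a tert-butoxy group. The pyridone has H3 on its ring nitrogen N3, and its carbonyl oxygen O5 sits on C6. Two bonds form, O4-H3 and H10-O5. Two bonds break, N10-H10 and N3-H3. That is my reading, and I commit to it.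

Now the forecaster's reasoning. It pictured the pyridone as a shuttle with two functions. The forecaster reasoned that N3 would give H3 to O4 while O5 would take H10 from N10. The forecaster argued that the separated charges would be poorly stabilised in the gas phase. It judged the alkoxide oxygen to be extremely basic. It expected a strongly downhill step. The barrier should then be mostly the cost of compressing the ring and moving the protons.

For the saddle point, the forecaster reasoned that the alkoxide would run ahead. H3 should then be largely delivered to O4 there. It guessed a length for O4-H3 from that picture. It expected H10 to lag slightly. The growing negative charge on the pyridone oxygen should pull it along. It pictured N10-H10 as stretched and unbroken.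

I leave that reasoning now and turn to the calculation.

Behind structures and energies stands a neural network potential named OrbMol v2. The measure is gas-phase electronic energy, from the minimum on the reactant side; at the start of the path the molecules lie together as one complex.

How high is the climb? The calculation yields a 9.0 kcal/mol barrier. The blind forecast of 3.0 kcal/mol for the barrier lies 6.0 kcal/mol under the calculated value. The barrier starts from a single arrangement and conformer of the partners, and a lower one is not ruled out.

Next comes H3 and its new partner. The product side has O4-H3 of length 0.99 Å at the path's end. The saddle point has O4-H3 at 1.03 Å at the saddle point. The guess of 1.12 Å for O4-H3 is 0.09 Å longer than the calculated value.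

I stay with H3 and look at the bond that breaks on the pyridone side. The reactant side has N3-H3 measuring 1.04 Å at the path's start. The transition state has an N3-H3 distance of 1.60 Å at the transition state.

Lengths alone leave me one measure, and I want a second. Bond orders are of Wiberg's kind, from GFN2-xTB. The saddle point carries a bond order of 0.70 for O4-H3 at the saddle and a bond order of 0.15 for N3-H3. Two neighbouring bonds have numbers as well. The same structure has a bond order of 1.06 for C2-O4 and a bond order of 1.27 for O5-C6.

Now H10, and the oxygen that receives it. The product side has H10-O5 measuring 0.99 Å at the path's product end. The transition state has H10-O5 at 1.28 Å at the saddle point, with a bond order of 0.38 for H10-O5.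

One bond remains, the one that H10 gives up. The reactant side has an N10-H10 distance of 1.04 Å at the path's reactant end. The optimised saddle point has a bond order of 0.49 for N10-H10 in the transition state and an N10-H10 distance of 1.24 Å at the saddle. The forecast of 1.18 Å for N10-H10 is 0.06 Å shorter than the calculated value. The potential aims to copy ωB97M-V with def2-TZVPD. One shift fitted to DFT on steps of this kind lowered the energy of the saddle point by three tenths of a kcal/mol. Zero-point energy is left out of the electronic energies, and a hydrogen moves in this step.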